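Start at the reactant end of the path, where every bond still stands as drawn in the two starting molecules. The reaction as drawn, with its atom labels, is `CC/[N:7]=[N+:3](\C)[N-:9]C(C)=O.Br[C:2]#[CH:8]>>CC[N:7]1[N:3](C)[N:9](C(C)=O)[C:2](Br)=[CH:8]1`.

The molecule on the left is an open chain of three nitrogens: N7, N3 and N9. N7 carries an ethyl group, N3 a methyl group and N9 an acetyl group. N7 is joined to N3 by a double bond, N3 bears the formal plus charge and N9 the formal minus charge. The molecule on the right is a small alkyne: C2 carries the bromine, C8 carries the hydrogen, and the two carbons share a triple bond.

As drawn, from left to right, this step is a 1,3-dipolar cycloaddition of an azimine to an alkyne.

A synthetic chemist reads the drawing as ring building: three nitrogens in a row meet two carbons, and every atom of both molecules stands in the product. Two bonds form, N7-C8 and N9-C2. N7 goes to the carbon with the hydrogen and N9 to the carbon with the bromine, so the acetyl group and the bromine sit on neighbouring ring atoms. The product is a five-membered ring. In that ring N7-N3 drops to a single bond, C8 and C2 share a double bond, and the formal charges on N3 and N9 are gone. The ethyl, methyl and acetyl groups stay where they were on the drawing, and so does the carbon-bromine bond.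

Barriers are counted from the complex of the two partners; unless something else is named they are given in electronic energy, in the gas phase, at B3LYP-D3(BJ)/def2-SVP. By bond order is meant the Wiberg bond order in the IAO basis, by charge the IAO charge.

The atoms to watch are N7 and C8 on one side and N9 and C2 on the other. How far apart do they stand, and at what energy, close to the start of the stretch?
2% into the stretch of the path in which the bonds change, the electronic energy at B3LYP-D3(BJ)/def2-SVP in the gas phase stands at 11.7 kcal/mol above the complex of the two partners; N7-C8 is 2.52 Å long (bond order 0.07), N9-C2 is 2.70 Å long (0.05).

Where does the transition state lie?
The transition state lies at 39% of the stretch of the path in which the bonds change. Judged by how far the bond changes have come at the transition state, 28% on average (under 40% early, over 60% late), the transition state is early; the per cent of the stretch says where it lies on the way, which is another measure.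

How high is it?
That transition state carries a barrier of 18.2 kcal/mol in electronic energy above the complex of the two partners at B3LYP-D3(BJ)/def2-SVP in the gas phase, and beside it stands a barrier of 20.6 kcal/mol in electronic energy above the complex of the two partners at ωB97M-V/def2-TZVP//B3LYP-D3(BJ)/def2-SVP in the gas phase. The path runs in one stage.

Now back to N7, C8, N9 and C2. How do N7-C8 and N9-C2 stand near the close of the stretch?
98% into the stretch of the path in which the bonds change, the electronic energy at B3LYP-D3(BJ)/def2-SVP in the gas phase stands at 30.7 kcal/mol below the complex of the two partners; N7-C8 is 1.45 Å long (bond order 1.10), N9-C2 is 1.61 Å long (0.89).

The point at 98% of that stretch is not the path's end: its energy stands 24.8 kcal/mol above the minimum at the product end of the path. For the step as a whole the calculation gives a reaction energy in electronic energy between the minima at the two ends of the path at B3LYP-D3(BJ)/def2-SVP in the gas phase that comes to -55.5 kcal/mol.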